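What sits at the reacting atoms in `CC(C)[CH:1]=[N+:5]([O-])[O-].[CH2:2]=[O:4]>>CC(C)[C@@H:1]([N+:5](=O)[O-])[CH2:2][O-:4]`? C1 carries an isopropyl group and one hydrogen and is drawn double-bonded to N5. N5 is drawn with a positive charge and bears two oxygens, each with a negative charge. C2 carries two hydrogens and is drawn double-bonded to O4, with no other group beside it. As drawn, from left to right, this step is an addition of a nitronate to an aldehyde, the carbon-carbon step of the Henry reaction. Partner A is `CC(C)[CH:1]=[N+:5]([O-])[O-]`, which bears C1 and N5, and partner B is `[CH2:2]=[O:4]`, which bears C2 and O4.

What has to change? One bond forms, C1-C2. C1-N5 drops to a single bond, C2-O4 drops to a single bond, and the bond from N5 to one of its oxygens rises to a double bond. In the drawn product C1 has four single bonds, to its hydrogen, the isopropyl group, N5 and C2. O4 now carries the negative charge.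

What could be said before any calculation? The forecaster reasoned that formaldehyde should be attacked readily, with no substituent to shield C2 and no conjugation to settle its carbonyl. It reasoned that the charge spread over the nitro group should make partner A a tamer attacker than a localised carbanion. The forecaster expected the isopropyl group on C1 to cost a little in the approach. The forecaster argued that the polar continuum would damp the attraction between the partners, and it concluded that a real barrier should remain above the separated molecules. The forecaster reasoned that an easy attack on formaldehyde should leave C1-C2 still stretched at the saddle point.

How far apart do C1 and C2 stand at the top of the climb, and where do they end up? The optimised path shows C1-C2 measuring 2.04 Å at the transition state and C1-C2 measuring 1.61 Å at the product end of the path. The blind forecast of 2.20 Å for C1-C2 at the transition state was 0.16 Å too long.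

A distance alone says little about bonding, so a second measure is needed. By bond order is meant the Wiberg bond order in the IAO basis, by charge the IAO charge, at B3LYP-D3(BJ)/ma-def2-SVP (with p functions on hydrogen). How far has the new bond come? C1-C2 has covered 47% of the way to its product bond order at the transition state, and the structure there shows C1-C2 with a bond order of 0.44. What remains of the two drawn double bonds? The same structure has C1-N5 with a bond order of 1.19 and C2-O4 with a bond order of 1.52. Where does that place the saddle point between the two ends? This is a central transition state, and the path has a single stage.

Which partner gives electrons? Partner A has given up 0.41 e of charge at the transition state, and partner B has taken up 0.41 e of charge at the transition state. Which pair of frontier orbitals stands closer in energy? The gap from the HOMO of partner A to the LUMO of partner B at B3LYP-D3(BJ)/ma-def2-SVP (with p functions on hydrogen), 3.5 eV, is smaller than the gap from the HOMO of partner B to the LUMO of partner A at B3LYP-D3(BJ)/ma-def2-SVP (with p functions on hydrogen), 7.6 eV.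

The remaining questions concern energy, and they need one convention: the level is ωB97X-D/def2-TZVP//B3LYP-D3(BJ)/ma-def2-SVP (with p functions on hydrogen) in a conductor-like polarizable continuum model of dimethyl sulfoxide and the energies are given in electronic energy, unless something else is named; a barrier is counted from the separated molecules; the geometries were optimised in that medium too. What does it cost to bend each partner into shape? The electronic distortion energy of partner B at B3LYP-D3(BJ)/ma-def2-SVP (with p functions on hydrogen) in a conductor-like polarizable continuum model of dimethyl sulfoxide, 9.1 kcal/mol, is larger than that of partner A, 6.5 kcal/mol. What do the bent partners receive from each other? The calculation finds an electronic interaction energy of -18.5 kcal/mol between the two distorted partners at the transition state at B3LYP-D3(BJ)/ma-def2-SVP (with p functions on hydrogen) in a conductor-like polarizable continuum model of dimethyl sulfoxide.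

How high is the barrier, and what is the right zero for it? The step shows a barrier in electronic energy above the separated molecules at ωB97X-D/def2-TZVP//B3LYP-D3(BJ)/ma-def2-SVP (with p functions on hydrogen) in a conductor-like polarizable continuum model of dimethyl sulfoxide that comes to -0.3 kcal/mol. A second count gives a barrier in electronic energy above the complex of the two partners at ωB97X-D/def2-TZVP//B3LYP-D3(BJ)/ma-def2-SVP (with p functions on hydrogen) in a conductor-like polarizable continuum model of dimethyl sulfoxide that comes to 3.9 kcal/mol. The minus sign means that the saddle point lies below the separated molecules, which first bind to a complex 4.2 kcal/mol below them. The blind forecast of 7.0 kcal/mol for the barrier in electronic energy above the separated molecules at ωB97X-D/def2-TZVP//B3LYP-D3(BJ)/ma-def2-SVP (with p functions on hydrogen) in a conductor-like polarizable continuum model of dimethyl sulfoxide was 7.3 kcal/mol too high.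

One question is left: where does the step end? It closes with a -9.9 kcal/mol reaction energy in electronic energy between the separate, relaxed molecules of the two sides at ωB97X-D/def2-TZVP//B3LYP-D3(BJ)/ma-def2-SVP (with p functions on hydrogen) in a conductor-like polarizable continuum model of dimethyl sulfoxide.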